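Both members share one skeleton, drawn for the carbamoyl member as `C/[C:4](C(N)=O)=[CH:6]\[NH2:1]` and for the nitroso member as `C/[C:4](N=O)=[CH:6]\[NH2:1]`. C6 carries the amino nitrogen N1 and the hydrogen H6. C4, joined to C6 by the double bond, carries a methyl group and the group that varies. The step is `C/[C:4](C(N)=O)=[CH:6]\[NH2:1]>>C[CH:4](C(N)=O)[C-:6]=[NH2+:1]` in one case and `C/[C:4](N=O)=[CH:6]\[NH2:1]>>C[CH:4](N=O)[C-:6]=[NH2+:1]` in the other.

Which bonds must change? C6-H6 breaks and C4-H6 forms, while C4-C6 drops to a single bond and N1-C6 rises to a double bond. The varied group therefore sits directly on an atom that receives a bond, and next to the atom that gives the hydrogen up. At the saddle point C4, C6 and H6 make up a three-membered ring, with N1 outside it.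

What would one expect from the structures alone? The forecaster reasoned that the amino lone pair would feed through C6 and C4 into the group on C4 in the reactant. It thought the nitroso group should take up this density more strongly than the carbamoyl group. The forecaster argued that this stabilisation would be given up as C4 goes tetrahedral, so that the nitroso member should have more to give up. It reasoned further that C4 would have to supply the electrons for the new bond to H6, and that a nitroso group should leave C4 with fewer of them. The forecaster expected the carbamoyl member to have the lower barrier, by some margin.

An energy convention is needed now: unless something else is named, an energy here is an electronic energy at ωB97M-V/def2-TZVP on geometries from B3LYP-D3(BJ)/def2-SVP in the gas phase, and a barrier is counted from the minimum at the reactant end of the path. On the order of the two barriers, the blind forecast that the carbamoyl member would have the lower barrier holds: the barrier in electronic energy above the minimum at the reactant end of the path at ωB97M-V/def2-TZVP//B3LYP-D3(BJ)/def2-SVP in the gas phase for the nitroso member, 68.8 kcal/mol, is higher than that for the carbamoyl member, 58.8 kcal/mol. In the calculation, the barrier in electronic energy above the minimum at the reactant end of the path at ωB97M-V/def2-TZVP//B3LYP-D3(BJ)/def2-SVP in the gas phase of the carbamoyl member lies 10.0 kcal/mol below that of the nitroso member. The blind forecast of 6.0 kcal/mol for the gap by which the carbamoyl member would lie below the other, both barriers taken in electronic energy above the minimum at the reactant end of the path at ωB97M-V/def2-TZVP//B3LYP-D3(BJ)/def2-SVP in the gas phase, came out 4.0 kcal/mol too small.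

How does the bond at the substituted carbon look at each saddle point? For the forming bond, C4-H6 at the transition state of the carbamoyl member, 1.37 Å, is longer than that bond at the transition state of the nitroso member, 1.33 Å. For the breaking bond at the neighbouring carbon, C6-H6 at the transition state of the carbamoyl member, 1.29 Å, is shorter than that bond at the transition state of the nitroso member, 1.33 Å. Within the nitroso member, C4-H6 at the transition state of the nitroso member, 1.33 Å, and C6-H6, 1.33 Å, are about the same.

How far have these bonds come? One definition beforehand: by bond order is meant the Wiberg bond order in the IAO basis, at B3LYP-D3(BJ)/def2-SVP. By that count, the two members are about the same in the share of its change in bond order that C4-H6 has made and the share of its change in bond order that C6-H6 has made, all at the transition state. In addition, C6-H6 and C4-H6 are about equally far along at the transition state of the carbamoyl member, and the transition state is central in both members.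

Where does the step end? The computed end points show that the reaction energy in electronic energy between the minima at the two ends of the path at ωB97M-V/def2-TZVP//B3LYP-D3(BJ)/def2-SVP in the gas phase for the carbamoyl member, 32.3 kcal/mol, is lower than that for the nitroso member, 40.1 kcal/mol.

What do the barriers look like at the level of the geometries? The carbamoyl member has a barrier of 60.4 kcal/mol in electronic energy above the minimum at the reactant end of the path at B3LYP-D3(BJ)/def2-SVP in the gas phase for the carbamoyl member. The nitroso member has a barrier of 73.5 kcal/mol in electronic energy above the minimum at the reactant end of the path at B3LYP-D3(BJ)/def2-SVP in the gas phase for the nitroso member.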